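The forecaster thought at once of a cycloaddition in which a four-atom chain of one molecule adds across the double bond of the other. What can be read off the drawings is this. In `FC(F)(F)[C:2]([CH:8]=[CH2:3])=[O:1].C1CO[CH:5]=[CH:4]C1>>FC(F)(F)[C:2]1=[CH:8][CH2:3][C@H:4]2CCCO[C@H:5]2[O:1]1` the chain O1, C2, C8, C3 meets the pair C4 and C5. C3-C4 forms and O1-C5 forms, so a new six-membered ring is closed onto the six-membered ring that was already there. For the names, partner A is `[CH2:3]=[CH:8][C:2](=[O:1])C(F)(F)F`, which bears O1, C2, C3 and C8, and partner B is `[CH:4]1=[CH:5]OCCC1`, which bears C4 and C5.

How high should the barrier be? The forecaster reasoned that the trifluoromethyl group on C2 would pull down the empty orbital of the four-atom chain. It reasoned that the ring oxygen next to C5 would push up the filled orbital of the double bond. With the two orbitals so paired, the forecaster expected a climb below that of an unactivated vinyl ketone with a plain alkene.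

What lengths should the two new bonds have at the saddle point? The forecaster argued that the carbon-carbon bond would carry the bulk of the charge transfer, so it should be the more advanced one. The carbon-oxygen bond was expected to trail, since the forecaster pictured positive charge developing on the oxygen-bearing carbon. The carbon-oxygen distance was guessed to be the longer of the two.

Where on the path should the saddle point lie? The forecaster reasoned that charge transfer would bring the molecules together before bonding to oxygen had developed. It also expected the ring closure to release a great deal of energy. From both thoughts the forecaster concluded that the transition state should come early, with long forming bonds.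

Now the geometry of the calculation. The reacting atoms form a ring of six atoms at the transition state, in the endo arrangement, and the path runs in one stage. The optimised saddle point has a C3-C4 distance of 1.99 Å at the transition state. On that carbon-carbon contact, the forecast of 2.10 Å for C3-C4 came out 0.11 Å too long, which counts as a hit.

The other new bond comes next. Here the structure shows an O1-C5 distance of 2.44 Å. The forecast of 2.65 Å for O1-C5 came out 0.21 Å too long.

How far have the bonds come in terms of bond order? A word on conventions: the charges are IAO charges and the bond orders are of Wiberg's kind, in the IAO basis, at B3LYP-D3(BJ)/def2-SVP. By this count C3-C4 has covered 51% of the way to its product bond order at the transition state, and O1-C5 has covered 17% of the way to its product bond order. In the same analysis, on average the two forming bonds stand at 34% of their change in bond order. As to the place of the saddle point on the path, the blind forecast that the transition state would be early holds: this is an early transition state.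

The orbitals of the separate molecules can be set side by side as well: the gap from the HOMO of partner A to the LUMO of partner B at B3LYP-D3(BJ)/def2-SVP, 8.8 eV, is larger than the gap from the HOMO of partner B to the LUMO of partner A at B3LYP-D3(BJ)/def2-SVP, 3.3 eV.

What remains is the energy. For all that comes now, the level is PBE0-D3(BJ)/def2-SVP//B3LYP-D3(BJ)/def2-SVP in the gas phase and the energies are given in electronic energy, unless something else is named; a barrier is counted from the separated molecules. The ring closure comes with a reaction energy of -46.3 kcal/mol in electronic energy between the separate, relaxed molecules of the two sides at PBE0-D3(BJ)/def2-SVP//B3LYP-D3(BJ)/def2-SVP in the gas phase. At the level of the geometry itself the climb can be taken apart: the 17.2 kcal/mol of electronic energy to distort partner A, the 11.1 kcal/mol of electronic energy to distort partner B and the electronic interaction energy of -18.7 kcal/mol between them add up to the barrier of 9.6 kcal/mol in electronic energy above the separated molecules at B3LYP-D3(BJ)/def2-SVP in the gas phase. The single-point calculation yields an 8.1 kcal/mol barrier in electronic energy above the separated molecules at PBE0-D3(BJ)/def2-SVP//B3LYP-D3(BJ)/def2-SVP in the gas phase. Regarding this height, the blind forecast of 12.0 kcal/mol for the barrier in electronic energy above the separated molecules at PBE0-D3(BJ)/def2-SVP//B3LYP-D3(BJ)/def2-SVP in the gas phase came out 3.9 kcal/mol too high. On the same geometries the more reliable ωB97M-V/def2-TZVP gives this step a barrier of 17.1 kcal/mol and a reaction energy of -37.6 kcal/mol.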